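Two six-membered rings share an edge at the centre of `c1(c2c[c:4]([NH:5][C:1]([C:6](C)=C)=[O:2])c(O[C@@H]3CCOC3)cc2ncn1)N1CCc2ccccc21`, molecule A: one is a benzene ring, the other carries two nitrogen atoms. The ring with the two nitrogens is joined to a nitrogen of a five-membered ring, which is itself fused to a further benzene ring. On the benzene ring of the core, an ether oxygen links to a saturated five-membered ring holding one oxygen, and the neighbouring ring carbon, C4, carries the amide nitrogen N5. Beyond N5, which also bears H5, lies the carbonyl carbon C1 with its oxygen O2; C1 is bonded to C6, an alkene carbon bearing a methyl group and a terminal methylene. In `n1ccs[c:7]1[N:8]([CH3:10])[C:9]([c:12]1ccc(cc1)/C=C/C(=O)c1c(OC)cc(OC)cc1OC)=[O:11]`, molecule B, a benzene ring with three methoxy groups is joined through a ketone and a carbon-carbon double bond to a second benzene ring. The ring carbon C12, opposite that chain, is bonded to the carbonyl carbon C9 with its oxygen O11. N8 joins C9 to a methyl carbon, C10, and to C7 of a five-membered ring holding one nitrogen and one sulfur.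

In each the step is a rotation around the carbon-nitrogen bond in an N-aryl amide. Alike at the moving part are the carbonyl group on the axis and the aromatic ring on its nitrogen. The origin of energies and coordinates is OrbMol v2, a neural network potential. The other partners differ: N5 bears hydrogen where N8 bears a methyl group, C1 carries an alkene carbon where C9 carries a benzene ring, and the aromatic ring on nitrogen has six members in molecule A and five in molecule B.

C4 and H5 of molecule A trade places: C4 is on the side of O2 at the start, H5 at the end. C1-N5 of molecule A moves from 1.36 Å through 1.44 Å in the transition state to 1.37 Å. C6-C1 of molecule A turns as well on the way, and the group joined through N5-C4 of molecule A turns as well. C10 and C7 of molecule B trade places: C10 is on the side of O11 at the start, C7 at the end. C9-N8 of molecule B moves from 1.39 Å through 1.46 Å in the transition state to 1.40 Å. The group joined through C12-C9 of molecule B turns as well, and N8-C7 of molecule B turns as well on the way. OrbMol v2 mimics ωB97M-V in def2-TZVPD. At the end of each step the same atoms are bonded as at the start.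

Gas-phase electronic energy is meant, measured from the starting form. The rotation calls for a climb of 15.3 kcal/mol to the saddle point for molecule A, set against a saddle point 8.8 kcal/mol above the start for molecule B. A single starting conformer stands behind each barrier. The step of molecule A ends 5.2 kcal/mol above its start. The second minimum of molecule B sits 5.0 kcal/mol above the first. Each molecule has one located transition state here, and others may exist. Set side by side, the two axes carry the same carbonyl-to-nitrogen link. Molecule B passes over a barrier 6.5 kcal/mol lower than that of molecule A. The partners on N5 and N8, the groups on C1 and C9, and the rings beyond them are all unlike. These are different molecules, so a gap in barrier need not come from the axis alone.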